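Read the groups on the drawing before anything else: `C[C:8]1=[CH:3]C[CH:2]=[CH:9]1.FC[CH:6]=[O:7]>>C[C:8]1=[CH:9][C@H:2]2C[C@@H:3]1[O:7][C@H:6]2CF`. The diene is `C[C:8]1=[CH:3]C[CH:2]=[CH:9]1`, a five-membered ring with a methyl group on C8. Its two ends are C2 and C3, and C3 is bonded to C8, the carbon with the methyl group. C2 carries only hydrogen. The aldehyde `[O:7]=[CH:6]CF` brings C6 and O7, and the fluoro member has its fluorine on the carbon bonded to C6.

The other member uses the same diene with the aldehyde `[O:7]=[CH:6]CC(F)F`. Here C6 carries a methylene, and that methylene carries the difluoromethyl group, so the two fluorines sit two carbons away from C6. This side chain is the one change in the pair. It stands on an atom that gains a bond, and it touches neither the diene nor O7.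

The drawing also tells us what has to happen. C2-C6 and C3-O7 form as new bonds. C6-O7, C2-C9 and C3-C8 drop to single bonds, and C9-C8 rises to a double bond.

From the structures one would expect fluorine to pull electron density out of the carbonyl and make the aldehyde a better partner for the diene. The forecaster reasoned that two fluorines would pull harder than one. It thought the effect would be weakened on its way through a saturated carbon. The forecaster expected the difluoromethyl member to have the lower barrier. It guessed a figure for the gap as well.

The setting, unless another is named: electronic energy, ωB97M-V/def2-TZVP//B3LYP-D3(BJ)/def2-SVP, the gas phase, with a barrier measured from the separated molecules. The blind forecast that the difluoromethyl member would have the lower barrier does not hold: the barrier in electronic energy above the separated molecules at ωB97M-V/def2-TZVP//B3LYP-D3(BJ)/def2-SVP in the gas phase for the fluoro member, 16.8 kcal/mol, is lower than that for the difluoromethyl member, 19.4 kcal/mol. On the size of the gap, the blind forecast of 1.5 kcal/mol for the gap by which the difluoromethyl member would lie below the other, both barriers taken in electronic energy above the separated molecules at ωB97M-V/def2-TZVP//B3LYP-D3(BJ)/def2-SVP in the gas phase, came out 4.1 kcal/mol too large. Setting the two members side by side, the barrier in electronic energy above the separated molecules at ωB97M-V/def2-TZVP//B3LYP-D3(BJ)/def2-SVP in the gas phase of the difluoromethyl member lies 2.6 kcal/mol above that of the fluoro member.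

Now the transition states, where the reacting atoms form a ring of six atoms in the endo arrangement. The bond orders are of Wiberg's kind, in the IAO basis and the charges are IAO charges, at B3LYP-D3(BJ)/def2-SVP. The side chain stands on C6. The bond to look at is therefore the new carbon-carbon bond.

Here C2-C6 at the transition state of the fluoro member, 1.96 Å, is longer than that bond at the transition state of the difluoromethyl member, 1.91 Å. Then comes the new carbon-oxygen bond, at the far end of the ring, together with the charges on the four atoms that carry the new bonds: the two members are about the same in the C3-O7 distance, the charge on C2, the charge on C3, the charge on C6 and the charge on O7, all at the transition state. For the fluoro member the optimised structure has C2-C6 at 1.96 Å and C3-O7 at 2.12 Å at the transition state of the fluoro member. The difluoromethyl member shows C2-C6 at 1.91 Å and C3-O7 at 2.14 Å at the transition state of the difluoromethyl member.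

On the progress of the two new bonds, C2-C6 is further along than C3-O7 at the transition state of the difluoromethyl member. Along the path, the transition state is central in both members.

The step ends at `CC1=C[C@H]2C[C@@H]1O[C@H]2CF` and `CC1=C[C@H]2C[C@@H]1O[C@H]2CC(F)F`, and the reaction energy in electronic energy between the separate, relaxed molecules of the two sides at ωB97M-V/def2-TZVP//B3LYP-D3(BJ)/def2-SVP in the gas phase for the fluoro member, -15.6 kcal/mol, and that for the difluoromethyl member, -15.4 kcal/mol, are about the same.

Finally, taken at the level of the geometries, the barrier in electronic energy above the separated molecules at B3LYP-D3(BJ)/def2-SVP in the gas phase for the difluoromethyl member, 14.0 kcal/mol, is higher than that for the fluoro member, 12.4 kcal/mol.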